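What does the step `C1COC([C:3]2=[CH:8][C@H:1]([SiH3:9])[CH:2]=[CH:6]2)O1>>C1COC([C:3]2=[CH:6][C@@H:2]([SiH3:9])[CH:1]=[CH:8]2)O1` do to its bonds, and what barrier does it have? Si9-C2 has to form and Si9-C1 has to break, so the silyl group leaves C1 and ends on C2. The drawn structures have C1 and C2 directly bonded to each other: this is a shift of the silyl group between adjacent ring carbons. The reactant is a cyclopentadiene whose five-membered ring runs C1, C2, C6, C3, C8. C1 is its one saturated ring atom and carries the silyl group and a hydrogen, the ring double bonds are C2-C6 and C3-C8, and C3 carries a dioxolane ring through the carbon between that ring's two oxygens.

C2 takes on the silyl group and has to give up its double bond, so C2-C6 drops to a single bond. C1 gives up the silyl group and needs a double bond in exchange, so C1-C8 rises to a double bond. C8 cannot keep two double bonds, so C3-C8 drops to a single bond. C3 then needs a new partner for its double bond, and C6 has a free valence: C6-C3 rises to a double bond. One bond forms and one breaks; the four ring bonds that change order are a rearrangement of the two double bonds around the ring.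

The product is again a cyclopentadiene, with C2 as the saturated ring atom carrying the silyl group and a hydrogen, and the dioxolane ring still on C3. In the reactant C8 stands between the saturated carbon and C3; in the product C6 stands there. The connectivity is therefore the same on both sides, and the two drawn structures differ only in the configuration at the saturated carbon: they are mirror images.

Each number in a solvent rests on single points at the gas-phase geometries, in electronic energy at B3LYP-D3(BJ)/def2-SVP, and is set against the gas phase; the barrier is counted from the minimum at the reactant end of the path; up to 0.5 kcal/mol counts as about the same. The calculation finds a barrier of 14.9 kcal/mol in the gas phase for this shift. In the conductor-like model acetonitrile lowers the barrier by 0.8 kcal/mol and toluene lowers it by 0.4 kcal/mol: the second counts as about the same as in the gas phase. In SMD acetonitrile lowers the barrier by 0.7 kcal/mol and toluene lowers it by 0.2 kcal/mol: the second counts as about the same as in the gas phase. For each solvent the two continuum models, the conductor-like one and SMD, give barriers within 0.5 kcal/mol of each other. By charge is meant the IAO charge. The labelled atoms are Si9 of the silyl group and the ring carbons C1, C2, C3, C6 and C8 as drawn; Si9-C2 forms and Si9-C1 breaks at them, C1-C8 and C6-C3 rise to double bonds, and C2-C6 and C3-C8 drop to single bonds. The labelled atoms bear about as much charge, whatever its sign, at the transition state as at the reactant end of the path. Take 100 steps computed alike whose labelled atoms bear about as much charge, signs aside, at the transition state: acetonitrile in the conductor-like model lowers the barrier in 51 of them, leaves it about the same in 33 and raises it in 16; this step is among the 51 with the lower barrier; in SMD acetonitrile lowers this step's barrier.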